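In `Cl[C:8]1=[CH:7][CH:6]=[CH:3]C1` a chlorine atom sits on C8, and C8 is double-bonded to C7. The other end of the four-carbon chain, C3, bears only a hydrogen, and one methylene group links C3 back to C8, closing a ring of five carbons. In `FC[CH:1]=[O:9]` the carbonyl carbon C1 carries a hydrogen and a fluoromethyl group, and O9 is the oxygen on it. The chlorine stands on a reacting carbon itself, while the fluorine stands one carbon away from C1.

The step as drawn is `Cl[C:8]1=[CH:7][CH:6]=[CH:3]C1.FC[CH:1]=[O:9]>>FC[C@H:1]1[C@@:8]2(Cl)C[C@H:3]([CH:6]=[CH:7]2)[O:9]1`.

As drawn, from left to right, this step is a hetero-Diels-Alder reaction of a diene with a heterodienophile.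

Reading across the arrow, C8-C1 forms and C3-O9 forms. C8-C7 drops to a single bond, C6-C3 drops to a single bond, C1-O9 drops to a single bond, and C7-C6 rises to a double bond. The chlorine stays on C8 and the fluoromethyl group stays on C1.

What lies between these two sides? At the saddle point the reacting atoms form a ring of six atoms, and the shape is exo. The saddle point and the minima on both sides were optimised at B3LYP-D3(BJ)/def2-SVP, and every other level here is a single point on those geometries. How high is the barrier at the geometry's own level, what do the other levels give for this same saddle point, and how far does each stand from the first value?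

For what comes, the level is B3LYP-D3(BJ)/def2-SVP in the gas phase, the energies are given in electronic energy and a barrier is counted from the separated molecules, unless something else is named. The calculation finds a barrier that comes to 16.6 kcal/mol in electronic energy above the separated molecules at B3LYP-D3(BJ)/def2-SVP in the gas phase.

Now the single points. The first of them brings a barrier that comes to 20.4 kcal/mol in electronic energy above the separated molecules at ωB97X-D/def2-SVP//B3LYP-D3(BJ)/def2-SVP in the gas phase. The second brings a barrier that comes to 17.6 kcal/mol in electronic energy above the separated molecules at M06-2X/6-31G(d)//B3LYP-D3(BJ)/def2-SVP in the gas phase. The third brings a barrier that comes to 17.7 kcal/mol in electronic energy above the separated molecules at PBE0-D3(BJ)/def2-TZVP//B3LYP-D3(BJ)/def2-SVP in the gas phase.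

What of the two ends of the step, the product side set against the reactant side? The geometry's own level yields a -13.3 kcal/mol reaction energy in electronic energy between the separate, relaxed molecules of the two sides at B3LYP-D3(BJ)/def2-SVP in the gas phase. Taking the single points in the same order, the first yields a -17.1 kcal/mol reaction energy in electronic energy between the separate, relaxed molecules of the two sides at ωB97X-D/def2-SVP//B3LYP-D3(BJ)/def2-SVP in the gas phase. The second yields a -19.9 kcal/mol reaction energy in electronic energy between the separate, relaxed molecules of the two sides at M06-2X/6-31G(d)//B3LYP-D3(BJ)/def2-SVP in the gas phase. The third yields a -15.1 kcal/mol reaction energy in electronic energy between the separate, relaxed molecules of the two sides at PBE0-D3(BJ)/def2-TZVP//B3LYP-D3(BJ)/def2-SVP in the gas phase.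

How far, then, does each barrier stand from the value at the geometry's own level? Beginning with the first single point, from B3LYP-D3(BJ)/def2-SVP to ωB97X-D/def2-SVP//B3LYP-D3(BJ)/def2-SVP the barrier, counted from the separated molecules, rises by 3.8 kcal/mol; both barriers are in electronic energy in the gas phase. Next, from B3LYP-D3(BJ)/def2-SVP to M06-2X/6-31G(d)//B3LYP-D3(BJ)/def2-SVP the barrier, counted from the separated molecules, moves by 1.0 kcal/mol: the two values count as about the same; both barriers are in electronic energy in the gas phase. Finally, from B3LYP-D3(BJ)/def2-SVP to PBE0-D3(BJ)/def2-TZVP//B3LYP-D3(BJ)/def2-SVP the barrier, counted from the separated molecules, rises by 1.1 kcal/mol; both barriers are in electronic energy in the gas phase.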